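Can you take me through what happens to the atoms when this azimine meets acetylene?

Gladly, and we begin with the groups on the reacting atoms in `CC(=O)[N-:6]/[N+:2](C)=[N:5]/C1CC1.[CH:4]#[CH:8]>>CC(=O)[N:6]1[N:2](C)[N:5](C2CC2)[CH:4]=[CH:8]1`. The left-hand molecule is a chain of three nitrogens, N6, N2 and N5, with an acetyl group on N6 and a cyclopropyl group on N5. The middle atom, N2, carries a methyl group, a formal positive charge and a double bond to N5, while N6 carries the formal negative charge. The partner is acetylene, whose carbons C4 and C8 each carry one hydrogen and share a triple bond.

As drawn, from left to right, this step is a 1,3-dipolar cycloaddition of an azimine to an alkyne.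

The product is a neutral five-membered ring of three nitrogens and two carbons, with no formal charge on any atom. Two new bonds close it: N5-C4 forms at the cyclopropyl end of the chain, and N6-C8 forms at the acetyl end. N5-N2 drops to a single bond. C4-C8, triple in acetylene, is a double bond in the product. In the ring, N5 bears the cyclopropyl group, N6 the acetyl group, and N2 the methyl group, and each of these nitrogens has three single bonds.

Only the level of the energy changes: the geometries are those of B3LYP-D3(BJ)/def2-SVP; a reaction energy is the difference between the separate, relaxed molecules of the two sides; electronic energies in the gas phase are used throughout. This step's reaction energy is -62.7 kcal/mol at M06-2X/def2-TZVP and -65.2 kcal/mol at ωB97M-V/def2-TZVP, a shift of -2.5 kcal/mol. Over 413 counted steps of this class, the median shift is -2.8 kcal/mol and eight of ten fall between -3.7 kcal/mol and -1.8 kcal/mol; this step, one of those counted, lies inside that span. Given a further step of the class, take 2.8 kcal/mol off the value at M06-2X/def2-TZVP, and the result estimates its reaction energy at ωB97M-V/def2-TZVP, usually to within 1.0 kcal/mol, that span's farthest reach from its median; that margin is on the change of level alone. For this step the rule yields -62.7 kcal/mol less 2.8 kcal/mol, that is -65.5 kcal/mol, where ωB97M-V/def2-TZVP gives -65.2 kcal/mol; 0.3 kcal/mol apart, inside the margin.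

How often such an estimate holds was counted on some computed cases of the class; for further cases it may hold less often.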